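`C[N-:1][N+:4]#[C:9]c1ccc(Cl)cc1.C[N:3]=[CH2:5]`

The ring in which the bonds change has five atoms: N1, N4 and C9 from one molecule, N3 and C5 from the other. The reaction as drawn is `C[N-:1][N+:4]#[C:9]c1ccc(Cl)cc1.C[N:3]=[CH2:5]>>C[N:1]1[N:4]=[C:9](c2ccc(Cl)cc2)[N:3](C)[CH2:5]1`. The step drawn here, read from left to right, is a 1,3-dipolar cycloaddition of a nitrile imine to an imine.

In the nitrile imine `C[N-:1][N+:4]#[C:9]c1ccc(Cl)cc1`, N1 bears a methyl group and a formal negative charge, and N4 bears a formal positive charge. N4 and C9 are joined by a triple bond, and C9 carries the benzene ring, with chlorine opposite the point of attachment. In the imine `[CH2:5]=[N:3]C`, N3 bears a methyl group and is doubly bonded to C5, a methylene end.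

Reading across the arrow, two bonds form: C9-N3 and N1-C5. Each joins one end of the three-atom chain N1, N4, C9 to one end of the N3-C5 unit, so a five-membered ring closes. N3-C5 drops to a single bond. C9-N4 is drawn as a triple bond on the left and a double bond on the right, and N1-N4 is drawn as a single bond on both sides. The formal charges on N1 and N4 are absent from the drawn product.

The drawing fixes the connectivity alone. Two things remain open: the place of the transition state and the sequence of the two new bonds.

Unless something else is named, barriers are counted from the complex of the two partners and given in electronic energy, in the gas phase, at B3LYP-D3(BJ)/def2-SVP. The bond orders are of Wiberg's kind, in the IAO basis.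

Where does the transition state lie? The transition state is reached at 24% of the stretch of the path in which the bonds change. How far have the two forming bonds come there on average? Early or late is judged here by the bond orders: on average the two forming bonds have come 19% of their way at the transition state (early under 40%, late over 60%), which makes it early; the place on the way, in per cent of the stretch, is a second measure.

The distances to look at are C9-N3 and N1-C5. 24% of the way along the stretch of the path in which the bonds change, the electronic energy at B3LYP-D3(BJ)/def2-SVP in the gas phase lies 6.2 kcal/mol above the complex of the two partners; C9-N3 measures 2.16 Å (bond order 0.25), N1-C5 measures 2.50 Å (0.16).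

How high is the barrier? The climb comes to a 6.2 kcal/mol barrier above the complex of the two partners, in electronic energy at B3LYP-D3(BJ)/def2-SVP in the gas phase. Beside it stands a 7.9 kcal/mol barrier above the complex of the two partners, in electronic energy at ωB97M-V/def2-TZVP//B3LYP-D3(BJ)/def2-SVP in the gas phase.

Do C9-N3 and N1-C5 change together or one after the other? Along the path C9-N3 changes before N1-C5. C9-N3 has made half of its change by 37% of the stretch of the path in which the bonds change, while N1-C5 has made half of its change by 64% of that stretch. As for the form of the path as a whole, the path runs in two stages through a single transition state, with no minimum between them.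

The atoms to look at next are again C9 and N3, then N1 and C5. 75% of the way along the stretch of the path in which the bonds change, the electronic energy at B3LYP-D3(BJ)/def2-SVP in the gas phase lies 25.8 kcal/mol below the complex of the two partners; C9-N3 measures 1.45 Å (bond order 0.98), N1-C5 measures 1.93 Å (0.64). The point at 75% of that stretch is not the path's end: its energy stands 28.5 kcal/mol above the minimum at the product end of the path. The calculation places the step at a reaction energy of -54.3 kcal/mol between the minima at the two ends of the path, in electronic energy at B3LYP-D3(BJ)/def2-SVP in the gas phase.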